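In `CC[N+:4]([CH-:1][CH:8]=[CH2:7])=[CH2:6]>>CC[N:4]1[CH:1]=[CH:8][CH2:7][CH2:6]1`, which bonds have to be made and which broken?

As drawn, from left to right, this step is a 1,5-electrocyclisation of a C-vinyl azomethine ylide.

One bond has to be made: C6-C7, between the two methylene ends of the molecule. No bond breaks outright. The other changes are changes of order: N4-C6 drops to a single bond, C8-C7 drops to a single bond, and C1-C8 rises to a double bond.

What is the reactant as drawn? It is an open chain, neutral overall, with two formal charges: a positive one on N4 and a negative one on C1. N4 is bonded to three carbons: that of an ethyl group, C6 through a double bond and C1 through a single bond. C1 is joined to C8, and C8 carries a double bond to C7. The atoms C6, N4, C1, C8 and C7 therefore form one unbroken chain, and its two ends are the atoms that C6-C7 joins.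

What sits at the reacting atoms? C6 and C7 each bear two hydrogens, and C1 and C8 each bear one. No carbon of the chain carries a substituent. The ethyl group on N4 is the only group beyond the chain, and none of its bonds changes.

What is new in the product? C6-C7 closes a five-membered ring of N4 and four carbons, with its one double bond at C1-C8. Neither formal charge remains: N4 now bears three single bonds, and C6 and C7 are ring methylene groups.

Geometries from B3LYP-D3(BJ)/def2-SVP; on them electronic energies in the gas phase, barriers from the reactant at its lowest located minimum.

At B3LYP/def2-SVP this step's barrier is 12.4 kcal/mol, at B3LYP-D3(BJ)/def2-SVP 11.7 kcal/mol: a move by -0.7 kcal/mol.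

That move has a median of -0.5 kcal/mol in its class (93 steps computed alike) and runs from -1.0 kcal/mol to +0.1 kcal/mol in eight of ten: this step lies inside that span.

The class's median move, -0.5 kcal/mol, is small: what counts on a next step of this class computed alike is the allowance: the barrier at B3LYP/def2-SVP with the median added came within 0.6 kcal/mol of the barrier at B3LYP-D3(BJ)/def2-SVP in eight of ten or more of these steps.

On this step itself 12.4 kcal/mol with the median added gives 11.9 kcal/mol, 0.2 kcal/mol from the 11.7 kcal/mol at B3LYP-D3(BJ)/def2-SVP: within that allowance; taken as it is, the barrier at B3LYP/def2-SVP misses that at B3LYP-D3(BJ)/def2-SVP by 0.7 kcal/mol; this step is one of the 93 steps counted.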